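`C[C:5]1=[CH:7][CH2:9][CH2:4]1`

A methyl group sits on C5, and C5 is joined by a double bond to C7, which bears one hydrogen; the reaction as drawn is `C[C:5]1=[CH:7][CH2:9][CH2:4]1>>C[C:5]([CH:7]=[CH2:9])=[CH2:4]`. As drawn, from left to right, this step is an electrocyclic ring opening of a cyclobutene.

What is the reactant? It is a ring of four carbons, with the methyl group as its one substituent. C5 bears that methyl group and no hydrogen. C7 stands next to it in the ring. C9 and C4 are the two methylene carbons of the ring: C9 is bonded to C7, C4 is bonded to C5, and the two methylene carbons are bonded to each other. The double bond therefore lies on the side of the ring opposite the bond between the methylene carbons.

Which bond breaks? C9-C4 breaks. It is the single bond between the two methylene carbons, and the one bond lost in this step. No new bond joins two carbons that are unbonded in the reactant.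

What becomes of the three remaining ring bonds that change? C9-C7 rises to a double bond. C5-C4 rises to a double bond. C7-C5 drops to a single bond. These three changes belong to the same step as the break of C9-C4.

Does any hydrogen change its carbon? None does: C7 keeps its one hydrogen, and C9 and C4 keep two each.

What is new in the product? The ring is gone. An open chain now holds two double bonds joined through a single bond, with C9 and C4 as its terminal methylene groups, and the methyl group stands on C5.

Both barriers count from the reactant at its lowest located minimum, at B3LYP-D3(BJ)/def2-SVP, with geometries and harmonic frequencies of that level, as an ideal gas at 298.15 K and 1 atm; in this class one molecule passes through the saddle point. Added here are the changes in zero-point energy and thermal enthalpy and the entropy term, which is minus the temperature times the change in entropy. 36.9 kcal/mol in electronic energy, 34.8 kcal/mol in free energy: a correction of -2.1 kcal/mol. The entropy term alone comes to -0.2 kcal/mol: a single molecule keeps its translation and nearly all its rotation on the way to the saddle point. 208 reactions of the class are counted: their median correction is -1.8 kcal/mol, and four of five run from -2.5 kcal/mol to -1.3 kcal/mol; here it lies inside that range. Taking 1.8 kcal/mol off the electronic barrier of each of these reactions gave the one in free energy to within 0.7 kcal/mol in at least four cases in five: the margin to keep. 36.9 kcal/mol less 1.8 kcal/mol leaves 35.1 kcal/mol; computed: 34.8 kcal/mol; the gap, 0.3 kcal/mol, lies inside the margin.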